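`C[C:6]1=[C:4](Cl)[CH2:8][C:2](=[O:5])[CH2:7]1>>C[C:6]([C:4](Cl)=[CH2:8])=[CH2:7].[C-:2]#[O+:5]`

`C[C:6]1=[C:4](C2CCCC2)[CH2:8][C:2](=[O:5])[CH2:7]1>>C[C:6]([C:4](C1CCCC1)=[CH2:8])=[CH2:7].[C-:2]#[O+:5]`

The pair shown is made of two reactions of a single class: from left to right as drawn, a cheletropic loss of carbon monoxide from a cyclic ketone to a diene each time.

What stays the same in both reactions is the frame. On the left-hand side of each stands one molecule: a five-membered ring of C2, C7, C6, C4 and C8, with O5 doubly bonded to C2, a double bond between C4 and C6, and a methyl group on C6. On the right-hand side of each stand two molecules: an open-chain diene, and carbon monoxide, which holds C2 and O5. The bonds C8-C2 and C7-C2 break, and the ring is open. C8-C4 rises to a double bond, and C6-C7 rises to a double bond. C4-C6 drops to a single bond. C2-O5 rises to a triple bond, drawn with a formal negative charge on C2 and a formal positive charge on O5. One group is changed from one member to the other: the chloro member has a chlorine atom on C4, and the cyclopentyl member has a cyclopentyl ring there. On the left-hand side that group sits on C4, an atom whose bonds change, next to C6 and C8 and two bonds from C2. On the right-hand side it sits on C4 of the diene, between C8 and C6.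

Two reaction energies within 1.0 kcal/mol of each other are too close to call; otherwise the more negative one is named as the lower; the four numbers rest on the structures optimised in the gas phase; both reaction energies are defined alike: the difference between the separate, relaxed molecules of the two sides, with the left-hand side subtracted; only the medium changes; the reaction energies stay electronic and at B3LYP-D3(BJ)/def2-SVP.

For the reaction energy in the gas phase the calculation returns 31.8 kcal/mol for the chloro member and 32.9 kcal/mol for the cyclopentyl member; the chloro member's reaction energy is the lower of the two, by 1.1 kcal/mol.

The chloro member has a reaction energy of 33.0 kcal/mol in a conductor-like polarizable continuum model of toluene, the cyclopentyl member one of 34.2 kcal/mol; the difference comes to 1.2 kcal/mol, and the lower value belongs to the chloro member.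

The cyclopentyl member's reaction energy less the chloro member's equals the energy of an exchange on paper, in which the cyclopentyl member's reaction runs forwards and the chloro member's backwards.

Between the gas phase and the conductor-like model of toluene the shifts in reaction energy are +1.2 kcal/mol for the chloro member, +1.3 kcal/mol for the cyclopentyl member: the difference goes from +1.1 kcal/mol to +1.2 kcal/mol, a change of 0.1 kcal/mol.

Within the class (320 counted pairs from 264 reactions), a pair's difference changes by a median of 0.2 kcal/mol, against 1.3 kcal/mol for a reaction energy alone, both as sizes; in eight pairs out of ten the change is 0.4 kcal/mol or less; a lower member can be named in the gas phase in 192 pairs: in the conductor-like model of toluene the same member is lower in 178, the other in none, and the call is too close in 14; that count includes this pair.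

For one more pair from the class, take the difference as it stands in the gas phase and use that value in the conductor-like model of toluene: eight pairs out of ten stay within 0.4 kcal/mol; the ranking is kept in 178 of 192 ranked pairs; one reaction energy alone shifts by 1.3 kcal/mol in the median, at least double the 0.2 kcal/mol of a difference; the 0.4 kcal/mol reflects how the differences scatter, not how accurate the continuum model is.

In this pair the difference changes by 0.1 kcal/mol, within the rule's 0.4 kcal/mol; and the chloro member keeps the lower reaction energy from the gas phase to the conductor-like model of toluene.

How often such an estimate holds was counted on some computed cases of the class; for further cases it may hold less often.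

B3LYP-D3(BJ)/def2-SVP puts the gas-phase reaction energies too high: on the same geometries ωB97M-V/def2-TZVP gives +26.5 kcal/mol for the chloro member and +27.4 kcal/mol for the cyclopentyl member.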